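Student: Which bonds change in this step, and how high is its barrier?

Tutor: Look first at what sits on the reacting atoms in the drawing: `CC(=O)OC[N+:7]([BH3-:4])=[CH2:5]>>CC(=O)OC[N:7]([BH2:4])[CH3:5]`. As drawn, from left to right, this step is a hydride shift from boron to carbon in the Lewis adduct of a borane and an imine. The step starts from the Lewis adduct of the borane and the imine, and the B-N bond stays; the saddle point and the path are computed here for that adduct alone, in the gas phase. In the reactant, N7 bears a formal positive charge and has three partners: B4, the methylene end C5 through a double bond, and an acetoxymethyl group. B4 bears a formal negative charge and three hydrogens, H4 among them. C5 bears two hydrogens. H4 passes from B4 to C5: the B4-H4 bond breaks, the H4-C5 bond forms, and C5-N7 drops to a single bond. In the product, C5 is a methyl carbon, B4 bears two hydrogens, and neither B4 nor N7 has a formal charge.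

The zero of every barrier is the reactant at its lowest located minimum; no structure was relaxed in a solvent model: each such model acts on the gas-phase geometries as they are; every barrier here is an electronic energy at B3LYP-D3(BJ)/def2-SVP. For this step the calculation gives a barrier of 27.7 kcal/mol in the gas phase and of 29.7 kcal/mol in a conductor-like polarizable continuum model of toluene; the shift with the change of medium is +2.0 kcal/mol. Among the steps counted for the class, 108 in all, the median shift of the barrier is +1.4 kcal/mol; eight of ten lie between +1.0 kcal/mol and +1.8 kcal/mol; this step, itself counted, lies above that span. With a further step of the class in view, the class's rule gives that step's barrier in the conductor-like model of toluene as the one in the gas phase plus 1.4 kcal/mol, the margin being 0.4 kcal/mol, the span's greatest distance from the median; the margin takes up the spread of the shift: how near a continuum model comes to a real solvent is another matter. For the step at hand, 27.7 kcal/mol plus 1.4 kcal/mol gives 29.1 kcal/mol; the calculation in the conductor-like model of toluene gives 29.7 kcal/mol; the gap, 0.6 kcal/mol, lies outside the margin; with nothing added the gap would be 2.0 kcal/mol.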